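`C[C:4](C)=[CH2:8].C[CH2:3][CH2:5]N`

Two methyl groups sit on C4 and an amino group sits on C5 in this step as drawn: `C[C:4](C)=[CH2:8].C[CH2:3][CH2:5]N>>C/[CH:3]=[CH:5]\N.C[CH:4](C)[CH3:8]`. Steps of two public data sets, computed anew, with the same pattern of forming, breaking and order-changing bonds between the same elements make up its class.

One molecule is isobutene, `[CH2:8]=[C:4](C)C`. C4 carries its two methyl groups and bears no hydrogen, and C8, at the other end of the double bond, is a methylene end with two hydrogens. The other molecule is propylamine, `C[CH2:3][CH2:5]N`, a straight chain of three carbons with the amino group at one end. C5 is the carbon that holds the nitrogen, and it bears two hydrogens, one of them named H5. C3 is its neighbour in the chain and also bears two hydrogens, one of them named H3. The methyl group of the chain hangs on C3. The nitrogen and its hydrogens stay out of the bond changes, and so do the two methyl groups on C4 and the methyl group of the chain.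

The amine hands two hydrogens to the alkene, one from each of two neighbouring carbons. The H5-C5 bond breaks and the C4-H5 bond forms, which carries H5 across to the substituted end of the alkene. The H3-C3 bond breaks and the C8-H3 bond forms, which carries H3 across to the methylene end. At the saddle point the reacting atoms C3, C5, H5, C4, C8 and H3 form a ring of six atoms.

C5-C3 rises to a double bond in the enamine `C/[CH:3]=[CH:5]\N`, drawn with the methyl group and the amino group on the same side, and C3 and C5 now bear one hydrogen each. C4-C8 drops to a single bond in isobutane, `C[CH:4](C)[CH3:8]`, where C4 now bears the former H5 and C8 is a methyl group holding the former H3.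

Both barriers are electronic energies in the gas phase, counted from the separated molecules, on geometries from B3LYP-D3(BJ)/def2-SVP. From M06-2X/def2-TZVP to ωB97M-V/def2-TZVP this step's barrier goes from 52.1 kcal/mol to 52.6 kcal/mol: by +0.5 kcal/mol. Eight of ten of the 71 steps of its class computed alike show a move between -0.2 kcal/mol and +1.1 kcal/mol, with a median of +0.4 kcal/mol: this step lies inside that span. The class's median move, +0.4 kcal/mol, is small: what counts on a next step of this class computed alike is the allowance: the barrier at M06-2X/def2-TZVP with the median added came within 0.7 kcal/mol of the barrier at ωB97M-V/def2-TZVP in eight of ten or more of these steps. For this step the sum is 52.5 kcal/mol and the barrier at ωB97M-V/def2-TZVP 52.6 kcal/mol: 0.1 kcal/mol apart, within the allowance; with nothing added the two barriers lie 0.5 kcal/mol apart; this step is one of the 71 steps counted.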